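On seeing the two molecules, the forecaster pictured a closed exchange among four atoms. It reasoned that the terminal allene carbon would attack the acyl carbon while the methoxy oxygen would move over to the central allene carbon.

What do the drawn structures themselves say? Partner A is `C[O:1][C:3](=O)N(C)N`, which bears O1 and C3, and partner B is `C=[C:2]=[CH2:7]`, which bears C2 and C7. In the product `C=[C:2]([CH2:7][C:3](=O)N(C)N)[O:1]C` the methoxy group stands on C2, and the methylene carbon C7 is joined to the acyl carbon C3. The bonds C7-C3 and C2-O1 form, and C3-O1 breaks. No hydrogen changes its place. The reacting atoms C2, C7, C3 and O1 make up a ring of four atoms at the transition state.

How high should the barrier be? The forecaster argued that an exchange in so small a ring should be costly, since the orbital overlap there was thought to be poor. It reasoned that the polarity of the pairing should be the right one, with the central allene carbon expected to accept the oxygen and the terminal carbon expected to act as nucleophile toward the acyl carbon. Against that, the forecaster thought that the nitrogen lone pair would feed into the carbonyl group, that C3 would therefore be a weak electrophile, and that the bond to the methoxy oxygen would be harder to break. The forecaster judged the methoxy group a poor leaving group, whose departing charge would find no stabilisation in the absence of a solvent. From all this a barrier above those of ordinary pericyclic reactions was expected.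

What should the saddle point look like? The forecaster expected the old bond from oxygen to C3 to be stretched substantially and the new bond from oxygen to C2 to be still long. It reasoned that the reaction would be mildly exothermic at best, since the bonds given up and the bonds received were thought to weigh about alike. The forecaster concluded that the transition state should lie near the middle of the path.

Now the geometry of the optimised saddle point, beginning with the new bond at oxygen. There the structure has a C2-O1 distance of 1.58 Å at the transition state, and the path ends with a C2-O1 distance of 1.36 Å at the product end of the path. The blind forecast of 2.05 Å for C2-O1 at the transition state was 0.47 Å too long.

The old bond at the same oxygen comes next. The path sets out with a C3-O1 distance of 1.35 Å at the reactant end of the path and reaches a C3-O1 distance of 1.57 Å at the transition state. On this length, the forecast of 1.85 Å for C3-O1 was 0.28 Å too long.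

The carbon-carbon contact remains. The calculation finds a C7-C3 distance of 2.32 Å, against a C7-C3 distance of 1.53 Å at the product end of the path.

How much electron density passes between the two molecules? A word on the quantities used: the charges are IAO charges and the bond orders are of Wiberg's kind, in the IAO basis. By this count, partner A has given up 0.24 e of charge at the transition state. Within the ring, the methylene end goes from C7 with a charge of -0.35 e at the reactant end of the path to C7 with a charge of -0.54 e at the transition state.

What does the climb cost? For the energy a convention is needed: unless something else is named, an energy here is an electronic energy at B3LYP-D3(BJ)/def2-SVP in the gas phase, and a barrier is counted from the separated molecules. The computed path leads over a barrier in electronic energy above the separated molecules at B3LYP-D3(BJ)/def2-SVP in the gas phase that comes to 52.7 kcal/mol. As for the height, the blind forecast of 45.0 kcal/mol for the barrier in electronic energy above the separated molecules at B3LYP-D3(BJ)/def2-SVP in the gas phase was 7.7 kcal/mol too low.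

Where on the path does the saddle point stand? In terms of bond order, C7-C3 has covered 24% of the way to its product bond order at the transition state, while C2-O1 has covered 63% of the way to its product bond order. For the breaking bond, C3-O1 has covered 37% of the way to its product bond order. Over the whole ring, on average the three forming and breaking bonds stand at 41% of their change in bond order. The blind forecast that the transition state would be central holds: this is a central transition state.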